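Let us stand with the forecaster, who has the structures and the bonds that change on the board. It sees the level, the medium and what is asked, but it sees no energy, no length and no charge from the calculation. We write the reaction up: `c1(N2CCCC2)[c:5](nc2c(n1)nc(nc2N1CCCC1)N1CCNCC1)[Cl:1].c1c[c:2]([O-:8])ccc1F>>[Cl-:1].C1CCCN1c1[c:5](nc2c(n1)nc(nc2N1CCCC1)N1CCNCC1)[O:8][c:2]1ccc(F)cc1`. In the substrate C5 bears the chlorine, and O8 is the oxygen of the 4-fluorophenoxide, which carries the negative charge. As drawn, C5-O8 forms and Cl1-C5 breaks. In the products O8 is bonded to C5 and the chlorine stands alone as chloride. The step is an attack of an anionic nucleophile at an aromatic carbon that carries a halogen.

The forecaster reasoned that the substrate was not especially electrophilic. It reasoned that three amine donors pushed electron density into the ring. It thought the pyrrolidine on the carbon next to C5 did so directly. The forecaster judged the 4-fluorophenoxide to be held back as a nucleophile because its charge was delocalised into the ring and the fluorine weakened it further. It reasoned that the concentrated charge on the bare anion would help the attack. The forecaster argued that weak contacts between the anion and the substrate would stabilise the anion, and that this would raise the barrier. The forecaster expected C5-O8 at the transition state to remain clearly longer than in the product. The forecaster expected Cl1-C5 to be stretched there because an electron-rich ring would need substantial chloride departure to accept the nucleophile.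

Now we turn to the calculation. OrbMol v2 (a neural network potential) gave both energies and geometries. Gas-phase free energy (Grimme's treatment of low modes, at 298 K and 1 atm) is meant, counted from the partners' complex.

Let us ask first how high the transition state stands, and here we find a barrier of 16.8 kcal/mol. The blind guess of 21.0 kcal/mol for the barrier came out 4.2 kcal/mol too high. Across the whole step we have a reaction energy of -20.3 kcal/mol, from start to end of the path, with the products still together as one complex. Only one starting arrangement and conformer of the partners was followed.

Next we look at the electrons. GFN2-xTB yielded the Wiberg bond orders and the charges. The substrate has taken up electron density at the transition state, and the 4-fluorophenoxide has given up electron density at the saddle point. On the board we note a C5-O8 bond order of 0.60 at the saddle and a Cl1-C5 bond order of 0.77. The oxygen's bond to its own ring appears as well, with a C2-O8 bond order of 1.12.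

Then come the distances. For the bond that forms, the computed saddle point has C5-O8 of length 1.66 Å in the transition state, and we set beside it C5-O8 at 1.37 Å at the product end of the path. The blind forecast of 1.85 Å for C5-O8 in the transition state proved 0.19 Å too long. For the bond that breaks, the reactant side shows a Cl1-C5 length of 1.75 Å in the path's first minimum, and the saddle point shows Cl1-C5 at 1.88 Å in the transition structure. The guess of 2.15 Å for Cl1-C5 lay 0.27 Å too long. The potential stands in for ωB97M-V/def2-TZVPD. A fit to DFT on steps of this kind lowered the energy of the saddle point by three tenths of a kcal/mol.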